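The question: what is the barrier of this step, and how does the quoted number depend on the kind of energy and the level of theory? In `C[CH2:5][C:4]Cl>>C/[CH:5]=[CH:4]\Cl`, C4 bears a chlorine atom and is bonded to C5, and C5 bears the methyl group, H5 and one further hydrogen. H5 moves from C5 to C4: H5-C4 forms, H5-C5 breaks, and C5-C4 rises to a double bond. As drawn, from left to right, this step is a 1,2-shift of hydrogen in a singlet carbene.

How high is the saddle point between these two ends? What becomes of that height as each thermal term enters, and what becomes of it at other levels on the same structures? To fix the starting point, the level is ωB97M-V/def2-TZVP//B3LYP-D3(BJ)/def2-SVP in the gas phase and the energies are given in electronic energy, unless something else is named; a barrier is counted from the reactant at its lowest located minimum. On that footing, the calculation finds a barrier of 7.9 kcal/mol in electronic energy above the reactant at its lowest located minimum at ωB97M-V/def2-TZVP//B3LYP-D3(BJ)/def2-SVP in the gas phase.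

Now the kind of energy is varied, one term at a time. The first entry on this ladder is a barrier of 6.1 kcal/mol in electronic energy with zero-point energy above the reactant at its lowest located minimum at ωB97M-V/def2-TZVP//B3LYP-D3(BJ)/def2-SVP in the gas phase. Enthalpy comes next, with a barrier of 5.8 kcal/mol in enthalpy above the reactant at its lowest located minimum at ωB97M-V/def2-TZVP//B3LYP-D3(BJ)/def2-SVP in the gas phase. Free energy then gives a barrier of 6.5 kcal/mol in free energy (harmonic, 1 atm) above the reactant at its lowest located minimum at ωB97M-V/def2-TZVP//B3LYP-D3(BJ)/def2-SVP in the gas phase. The treatment of the low modes is the next choice, and it yields a barrier of 6.3 kcal/mol in free energy (low modes after Grimme, 1 atm) above the reactant at its lowest located minimum at ωB97M-V/def2-TZVP//B3LYP-D3(BJ)/def2-SVP in the gas phase.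

The standard state comes last. The standard state of a free energy is the reference pressure or concentration at which every species is counted, a fixed pressure for a gas and a fixed concentration for a dissolved species. On the concentration footing, the step has a barrier of 6.5 kcal/mol in free energy (harmonic, 1 M) above the reactant at its lowest located minimum at ωB97M-V/def2-TZVP//B3LYP-D3(BJ)/def2-SVP in the gas phase and a barrier of 6.3 kcal/mol in free energy (low modes after Grimme, 1 M) above the reactant at its lowest located minimum at ωB97M-V/def2-TZVP//B3LYP-D3(BJ)/def2-SVP in the gas phase.

The same ladder can be climbed at the level that produced the geometries. Going from electronic energy to electronic energy with zero-point energy at B3LYP-D3(BJ)/def2-SVP in the gas phase lowers the barrier, counted from the reactant at its lowest located minimum, by 1.9 kcal/mol, and going from electronic energy to enthalpy at B3LYP-D3(BJ)/def2-SVP in the gas phase lowers the barrier, counted from the reactant at its lowest located minimum, by 2.1 kcal/mol. For free energy, going from electronic energy to free energy (harmonic, 1 atm) at B3LYP-D3(BJ)/def2-SVP in the gas phase lowers the barrier, counted from the reactant at its lowest located minimum, by 1.5 kcal/mol, and going from electronic energy to free energy (low modes after Grimme, 1 atm) at B3LYP-D3(BJ)/def2-SVP in the gas phase lowers the barrier, counted from the reactant at its lowest located minimum, by 1.6 kcal/mol. On the concentration footing, going from electronic energy to free energy (harmonic, 1 M) at B3LYP-D3(BJ)/def2-SVP in the gas phase lowers the barrier, counted from the reactant at its lowest located minimum, by 1.5 kcal/mol, and going from electronic energy to free energy (low modes after Grimme, 1 M) at B3LYP-D3(BJ)/def2-SVP in the gas phase lowers the barrier, counted from the reactant at its lowest located minimum, by 1.6 kcal/mol.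

What remains is the method, with the structures held as they are. Keeping the structures of the saddle point and of the minima on both sides as B3LYP-D3(BJ)/def2-SVP gave them, the barrier in electronic energy above the reactant at its lowest located minimum in the gas phase is 8.5 kcal/mol at B3LYP-D3(BJ)/def2-SVP, 10.0 kcal/mol at B3LYP-D3(BJ)/6-31G(d), 8.4 kcal/mol at M06-2X/6-31G(d), 7.8 kcal/mol at ωB97X-D/def2-SVP and 7.9 kcal/mol at ωB97M-V/def2-TZVP. Each of these can also be read as a shift against the level of the geometries. In electronic energy in the gas phase, the change from B3LYP-D3(BJ)/def2-SVP to B3LYP-D3(BJ)/6-31G(d)//B3LYP-D3(BJ)/def2-SVP raises the barrier, counted from the reactant at its lowest located minimum, by 1.5 kcal/mol. In electronic energy in the gas phase, the change from B3LYP-D3(BJ)/def2-SVP to M06-2X/6-31G(d)//B3LYP-D3(BJ)/def2-SVP moves the barrier, counted from the reactant at its lowest located minimum, by 0.0 kcal/mol, which counts as about the same. In electronic energy in the gas phase, the change from B3LYP-D3(BJ)/def2-SVP to ωB97X-D/def2-SVP//B3LYP-D3(BJ)/def2-SVP moves the barrier, counted from the reactant at its lowest located minimum, by 0.6 kcal/mol, which counts as about the same.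

Where does the step lead? It ends at `C/[CH:5]=[CH:4]\Cl`, with chlorine on C4 and the methyl group on C5. The path has a -59.2 kcal/mol reaction energy in electronic energy between the minima at the two ends of the path at ωB97M-V/def2-TZVP//B3LYP-D3(BJ)/def2-SVP in the gas phase. The step shows a -62.0 kcal/mol reaction energy in electronic energy between the minima at the two ends of the path at B3LYP-D3(BJ)/def2-SVP in the gas phase.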